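Begin with the groups next to the metal, and keep this step in front of you: `O=S(=O)([C@H]1CCCC[C:3]1=[O:7])N1CCOCC1.[MnH:8]<-1<-2(<-[C-]#[O+])(<-[P:2](CC[NH:5]1CC[P:4]2(C(C)C)C(C)C)(C(C)C)C(C)C)<-[C-]#[O+]>>[Mn+:8]<-1<-2(<-[P:2](C(C)C)(CC[NH:5]1CC[P:4]2(C(C)C)C(C)C)C(C)C)(<-[C-]#[O+])<-[C-]#[O+].O=S(=O)([C@H]1CCCC[C@H:3]1[O-:7])N1CCOCC1`. At the start Mn8 bears two carbon monoxide ligands and an amine pincer with two diisopropylphosphino arms. Mn8 also carries H8, and the amine nitrogen N5 bears H5. The partner is a cyclohexanone, with C3 bonded to O7 and a morpholine sulfonyl group on the neighbouring ring carbon. At the start the two drawn molecules make up a single complex. What changes in the drawing? As drawn, C3-H8 forms while Mn8-H8 breaks. The step is the shift of a hydride from a pincer complex of manganese to a carbonyl group, as far as the ion pair. Where does the step stop? The step ends at an ion pair, in which O7 is held by H5 on N5. And what of the departing hydrogen? Though it is not drawn, at the end H8 is still held by Mn8 as well. The energies and coordinates rest on a neural network potential named OrbMol v2. Which spin state applies? All three points were treated with paired spins, as a singlet.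

The forecaster saw the drawing, the kind of step, the method and a note on the starting form, and no number. The forecaster reasoned that the carbon monoxide ligands pulled electron density from the metal, while the phosphino arms and the amine pushed it back, and that this left H8 moderately hydridic. It judged C3 a good acceptor, with the neighbouring sulfonyl group withdrawing electrons strongly and stabilising the negative charge developing on O7. It reasoned that separating charge in the gas phase was normally costly, but that H5 on N5 held O7 more firmly as that charge built, and that the sulfonyl oxygens perhaps added weaker contacts. It expected the ion pair to stay tightly held and to lie only modestly above the start, while the metal's loss of a strong bond to H8, leaving an unsaturated cation, kept the step uphill. It concluded that a mildly uphill step had a somewhat late saddle point, sitting not far above the end. From that late character it judged that H8 had moved well away from its normal distance to the metal, while C3-H8 remained far from a finished bond.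

Now turn to the calculation, and hold each of those judgements against it. OrbMol v2 imitates ωB97M-V/def2-TZVPD, and a small network trained at this level on like steps corrected its electronic energies. Zero-point energy is missing from the electronic energies, and a hydrogen moves in this step. How much does the step cost? The scale is gas-phase electronic energy, from the starting minimum. The step carries a barrier of 20.5 kcal/mol. The barrier counts from a single conformer and arrangement of the partners, and a lower one may exist. The guess of 11.0 kcal/mol for the barrier came out 9.5 kcal/mol too low. And where does it finish? Counted from the start, the final form is 14.3 kcal/mol higher. On end minus start the forecaster offered 5.0 kcal/mol, which is 9.3 kcal/mol too low.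

What does the saddle point look like? Watch the carbon first. At the saddle point C3-H8 reads 1.67 Å. The guess of 1.50 Å for C3-H8 at the transition state came out 0.17 Å too short. How far has H8 gone from the metal? At the saddle point Mn8-H8 is 1.75 Å. The forecast of 1.77 Å for Mn8-H8 at the saddle point ended up 0.02 Å too long. What path does H8 take between its partners? The angle Mn8-H8-C3 is 151° at the saddle point. What is happening at the oxygen? At the saddle point O7···H5 reads 1.79 Å. N5-H5 is 1.03 Å at the saddle. At the saddle point O7-C3 is 1.25 Å. Does the pincer keep its hold on the metal? Mn8-N5 is 2.16 Å at the saddle. At the transition state Mn8-P2 stands at 2.34 Å, and Mn8-P4 is 2.32 Å at the saddle point. What about the two minima? No bond lengths are given for the start and the end, as too few were checked.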